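`C[C:3](C#N)=[N+:1]=[N-:6].C1CC[C:4](=[S:8])C1`

A methyl group and a cyano group sit on C3, the carbon end of the diazo compound `CC(C#N)=[N+]=[N-]`, and a chain of four methylene groups in `[S:8]=[C:4]1CCCC1` closes a five-membered carbocycle through C4, the carbon of the thiocarbonyl group. Drawn with its labels, the step is `C[C:3](C#N)=[N+:1]=[N-:6].C1CC[C:4](=[S:8])C1>>C[C@@:3]1(C#N)[N:1]=[N:6][C:4]2(CCCC2)[S:8]1`. As drawn, from left to right, this step is a 1,3-dipolar cycloaddition of a diazo compound to a thiocarbonyl group. The diazo unit is the chain of C3, N1 and N6: N1 carries the formal positive charge, the terminal atom N6 carries the formal negative charge, and a double bond joins C3 to N1. C3 has no hydrogen; its neighbours are N1, the methyl carbon and the cyano carbon. The triple bond of the cyano group stands one atom away from C3 and takes no part in the bond changes. In the partner, S8 is a terminal atom bound to C4 alone by a double bond, and C4 has two ring methylene groups as its other neighbours and no hydrogen. Two bonds form: C3-S8 joins the carbon end of the diazo unit to the sulfur, and N6-C4 joins the terminal nitrogen to the thiocarbonyl carbon. C3-N1 drops to a single bond, and S8-C4 drops to a single bond. N1-N6 is drawn as a double bond on each side of the arrow. The product `C[C@@:3]1(C#N)[N:1]=[N:6][C:4]2(CCCC2)[S:8]1` holds a new five-membered ring of C3, N1, N6, C4 and S8, and it carries no formal charges. C3 now bears the methyl group, the cyano group, N1 and S8, and it is drawn with a defined configuration; C4 is a spiro centre shared by the new ring and the carbocycle. On geometries from B3LYP-D3(BJ)/def2-SVP throughout: electronic energies in the gas phase, with barriers from the separated molecules. The barrier of this step: 13.8 kcal/mol at B3LYP/def2-SVP; 5.3 kcal/mol at B3LYP-D3(BJ)/def2-SVP; the move, -8.5 kcal/mol. Eight of ten of the 34 steps of its class computed alike show a move between -9.2 kcal/mol and -6.5 kcal/mol, with a median of -8.3 kcal/mol: this step lies inside that span. For a next step of this class computed alike: add the class's median to the barrier at B3LYP/def2-SVP and allow for 1.8 kcal/mol: in eight of ten or more of these steps the sum lay that near the barrier at B3LYP-D3(BJ)/def2-SVP. On this step itself 13.8 kcal/mol with the median added gives 5.5 kcal/mol, 0.2 kcal/mol from the 5.3 kcal/mol at B3LYP-D3(BJ)/def2-SVP: within that allowance; taken as it is, the barrier at B3LYP/def2-SVP misses that at B3LYP-D3(BJ)/def2-SVP by 8.5 kcal/mol; this step is one of the 34 steps counted.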